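`CC(C)C[C:11]1=[C:6](C)[CH2:4][CH:10]=[CH:3][CH2:9]1>>CC(C)C[c:11]1[c:6](C)[cH:4][cH:10][cH:3][cH:9]1.[H][H]`

`C[C:6]1=[C:11](c2c(F)c(F)c(F)c(F)c2F)[CH2:9][CH:3]=[CH:10][CH2:4]1>>C[c:6]1[c:11](-c2c(F)c(F)c(F)c(F)c2F)[cH:9][cH:3][cH:10][cH:4]1.[H][H]`

Each of the two reactions drawn here, read from left to right, is a loss of dihydrogen from a cyclohexa-1,4-diene to an arene.

One group separates the two reactants: the substituent on C11 is an isobutyl chain in the isobutyl member and a pentafluorophenyl ring in the pentafluorophenyl member. The isobutyl chain is joined to C11 through its methylene carbon. The pentafluorophenyl ring is joined through one of its six carbons, and the other five each bear a fluorine. The rest of the drawing is common to both members.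

Each reactant has a six-membered diene ring with two double bonds. In that ring the double bonds are C11-C6 and C10-C3, and C9 and C4 are the two saturated carbons. C6 carries a methyl group, C9 carries H9 and C4 carries H4. Each reaction as drawn takes one hydrogen from each of those two carbons: H9-C9 breaks, C4-H4 breaks, and a new H9-H4 bond forms.

The changed group stands on C11, which is bonded directly to C9, so it sits next to a carbon that loses a hydrogen. On the other side, C6 lies between C11 and C4.

The products are dihydrogen, made from H9 and H4, and a benzene ring built from the old diene ring, with the methyl group on C6 and the changed group on the neighbouring C11.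

Which barrier is the lower is said only for gaps over 1.0 kcal/mol; the zero of both barriers is the reactant at its lowest located minimum; both levels use one set of geometries, optimised at B3LYP-D3(BJ)/def2-SVP; the kind of energy and the medium stay the same throughout: electronic energy, in the gas phase.

The barriers at B3LYP-D3(BJ)/def2-SVP are 45.3 kcal/mol for the isobutyl member and 46.1 kcal/mol for the pentafluorophenyl member; the gap, 0.8 kcal/mol, is too close to call.

At ωB97M-V/def2-TZVP the calculation gives 48.9 kcal/mol for the isobutyl member and 50.1 kcal/mol for the pentafluorophenyl member; the isobutyl member's is the lower by 1.2 kcal/mol.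

Set against B3LYP-D3(BJ)/def2-SVP, ωB97M-V/def2-TZVP moves the isobutyl member's barrier by +3.6 kcal/mol and the pentafluorophenyl member's by +4.0 kcal/mol: the gap (the pentafluorophenyl member's barrier less the isobutyl member's) goes from +0.8 kcal/mol to +1.2 kcal/mol and so moves by 0.4 kcal/mol.

With 107 pairs of 71 reactions of this class counted, a gap moves by 0.2 kcal/mol in the median where a barrier moves by 3.6 kcal/mol (sizes alone), and by 0.4 kcal/mol or less in eight pairs of ten; taken over the 45 pairs whose gap is called at B3LYP-D3(BJ)/def2-SVP: the same order at ωB97M-V/def2-TZVP in 40, the other order in none, too close to call in 5; this pair is one of those counted.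

Where a further pair of the class comes in, take the gap at B3LYP-D3(BJ)/def2-SVP as the estimate of the gap at ωB97M-V/def2-TZVP, usually to within 0.4 kcal/mol; against a gap's 0.2 kcal/mol, a barrier's own median move is 3.6 kcal/mol: twice as much or more; how true either level is lies outside these numbers.

Worked on this pair: a move of 0.4 kcal/mol, within the allowance of 0.4 kcal/mol; at B3LYP-D3(BJ)/def2-SVP the two are too close to call; at ωB97M-V/def2-TZVP the isobutyl member has the lower barrier.

How often such an estimate holds was counted on some computed cases of the class; for further cases it may hold less often.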